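The step is drawn as `[H]/N=C(\C)[N@H+:3]([C:8]#C)[CH2-:7]>>[H]/N=C(\C)[NH:3][CH2:7][C:8]#C`, and the drawing places the groups at once: N3 carries a positive formal charge and four substituents, C7 is a methylene end with a negative formal charge bonded to N3, and C8 is the inner carbon of a terminal ethynyl group on N3. A class here gathers steps in which the same bonds change; in this step a carbon-carbon bond forms and a carbon-nitrogen bond breaks; its fellow members are steps that start from one molecule, from a public data set, recomputed here. In the steps of one class the same bonds change and the same ones share an atom; the members have at most 10 non-hydrogen atoms. Besides C7, C8 and its hydrogen, N3 bears a carbon that holds a methyl group and a double bond to an imine nitrogen with its own hydrogen. The two formal charges cancel, so the reactant is neutral overall. In the step, the N3-C8 bond breaks and the C7-C8 bond forms. The atoms that become bonded, C7 and C8, are both attached to N3 in the reactant, so the ethynyl group travels between adjacent atoms. What is new in the product `[H]/N=C(\C)[NH:3][CH2:7][C:8]#C` is the C7-C8 bond: C7 is now an uncharged methylene linking N3 and the ethynyl group, and N3 is a neutral nitrogen bearing one hydrogen. Both barriers are electronic energies in the gas phase, counted from the minimum at the reactant end of the path, on geometries from B3LYP-D3(BJ)/def2-SVP. This step's barrier reads 7.7 kcal/mol at B3LYP/def2-SVP and 7.9 kcal/mol at B3LYP-D3(BJ)/def2-SVP, a move by +0.2 kcal/mol. The class's own record, 155 steps computed alike: a median move of +0.3 kcal/mol, eight of ten from -0.3 kcal/mol to +0.8 kcal/mol: this step lies inside that span. In the median the class hardly moves, by +0.3 kcal/mol: what matters is the allowance; the barrier at B3LYP-D3(BJ)/def2-SVP of a next step computed alike is estimated by its barrier at B3LYP/def2-SVP with the class's median added, give or take 0.6 kcal/mol: in the class itself that held for eight of ten or more of the steps. Taken as it is, this step's barrier at B3LYP/def2-SVP misses the one at B3LYP-D3(BJ)/def2-SVP by 0.2 kcal/mol; the class's median added gives a sum of 8.0 kcal/mol, 0.1 kcal/mol away: within the allowance. This step is itself among the 155 steps counted.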